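The 2-thienyl member: `Fc1ccc([C:2]#[N+:9][O-:1])cc1.c1csc([C:6]#[CH:3])c1>>Fc1ccc(-[c:2]2[n:9][o:1][c:6](-c3cccs3)[cH:3]2)cc1`. The trifluoromethyl member: `Fc1ccc([C:2]#[N+:9][O-:1])cc1.FC(F)(F)[C:6]#[CH:3]>>Fc1ccc(-[c:2]2[n:9][o:1][c:6](C(F)(F)F)[cH:3]2)cc1`.

The two reactions drawn here belong to one class: read from left to right, each is a 1,3-dipolar cycloaddition of a nitrile oxide to an alkyne.

Same in both reactions: the nitrile oxide `[O-:1][N+:9]#[C:2]c1ccc(F)cc1`. Its reacting chain runs C2, N9, O1, with C2-N9 drawn as a triple bond, a formal plus on N9 and a formal minus on O1. C2 carries a benzene ring with fluorine para to it. Also the same: each alkyne is terminal, with C3-C6 drawn as a triple bond, a hydrogen on C3 and the varied group on C6.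

Two bonds form, the same two in both reactions: C2-C3 and O1-C6. No bond breaks as drawn, and no atom leaves. C2, N9, O1, C6 and C3 end up as a five-membered ring, an isoxazole, with N9 and O1 bonded to each other in it. C2-N9 and C3-C6, triple in the reactants, are ring bonds in the product.

The one difference is the group on C6, an atom that takes on a new bond, the one to O1. In the 2-thienyl member the alkyne is `[CH:3]#[C:6]c1cccs1`: C6 is bonded to a thiophene ring at the ring carbon next to sulfur. In the trifluoromethyl member the alkyne is `[CH:3]#[C:6]C(F)(F)F`: C6 is bonded to a carbon bearing three fluorines. The products are `Fc1ccc(-c2cc(-c3cccs3)on2)cc1` for the 2-thienyl member and `Fc1ccc(-c2cc(C(F)(F)F)on2)cc1` for the trifluoromethyl member.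

Either member's barrier starts from the separated molecules; all barriers here are electronic energies in the gas phase; which barrier is the lower is said only for gaps over 1.0 kcal/mol; one set of geometries, from B3LYP-D3(BJ)/def2-SVP, serves both levels.

For the 2-thienyl member the barrier at M06-2X/def2-TZVP is 17.7 kcal/mol, for the trifluoromethyl member it is 15.6 kcal/mol: the two lie 2.1 kcal/mol apart, and the trifluoromethyl member has the lower barrier.

At ωB97M-V/def2-TZVP the barrier is 14.9 kcal/mol for the 2-thienyl member and 12.6 kcal/mol for the trifluoromethyl member; the trifluoromethyl member's is the lower by 2.3 kcal/mol.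

Going from M06-2X/def2-TZVP to ωB97M-V/def2-TZVP, the barrier of the 2-thienyl member moves by -2.8 kcal/mol, that of the trifluoromethyl member by -3.0 kcal/mol; the trifluoromethyl member's barrier less the 2-thienyl member's makes a gap of -2.1 kcal/mol before the change and of -2.3 kcal/mol after, a move of 0.2 kcal/mol.

Across 343 counted pairs of 235 reactions in this class, the median size of a barrier's move is 3.1 kcal/mol, that of a gap's move 0.2 kcal/mol; 0.5 kcal/mol or less is the move of eight gaps in ten; of the 170 pairs whose gap is called at M06-2X/def2-TZVP, the order at ωB97M-V/def2-TZVP is the same in 153, the reverse in none and too close to call in 17; this pair is among those counted.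

Should a further pair of this class come up, what the gap is at M06-2X/def2-TZVP serves as the estimate at ωB97M-V/def2-TZVP, and eight of ten stay within 0.5 kcal/mol of that; a single barrier is another matter: its median move, 3.1 kcal/mol, is at least twice the gap's, 0.2 kcal/mol; how true either level is lies outside these numbers.

With 0.2 kcal/mol, the move of this pair's gap lies within the allowance of 0.5 kcal/mol; and the order stands: the lower barrier is the trifluoromethyl member's at M06-2X/def2-TZVP and at ωB97M-V/def2-TZVP.

How often such an estimate holds was counted on some computed cases of the class; for further cases it may hold less often.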